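Reaction as drawn: `CCC/[C:6](C)=[S+:5]/[O-:7].FC(F)[C:8]#[CH:4]>>CCC[C@:6]1(C)[S:5][O:7][CH:4]=[C:8]1C(F)F`. C6 carries a propyl group and a methyl group and is double-bonded to S5, which bears a positive formal charge and holds O7 with its negative formal charge. On the alkyne, C8 carries the difluoromethyl group and C4 is the terminal carbon with its hydrogen. C6-C8 forms and O7-C4 forms, so a ring of five atoms closes through C6, S5, O7, C4 and C8. C6-S5 drops to a single bond and C8-C4 drops to a double bond.

The step drawn here, read from left to right, is a 1,3-dipolar cycloaddition of a sulfine (a thiocarbonyl oxide) to an alkyne.

The forecaster reasoned that the difluoromethyl group would withdraw electron density from the alkyne and make it a better partner for the carbon end of the dipole. The forecaster thought that a quaternary centre forming at C6 would work against this. The forecaster assumed that a sulfine was a fairly stabilized dipole and that an alkyne was a less reactive partner than an activated alkene. The forecaster expected a barrier set by these opposing pulls. The forecaster reasoned that trading a triple bond for a double bond and forming two sigma bonds should be strongly downhill. It expected that gain to be tempered by the lost delocalized bonding of the sulfine and by a weak sulfur-oxygen single bond in the ring. The quaternary carbon should temper it too.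

Now the energies. What follows is electronic energy at ωB97M-V/def2-TZVP on geometries from B3LYP-D3(BJ)/def2-SVP in the gas phase wherever nothing else is named, with each barrier counted from the separated molecules. Bare electronic energy first: the calculation gives a barrier of 21.5 kcal/mol in electronic energy above the separated molecules at ωB97M-V/def2-TZVP//B3LYP-D3(BJ)/def2-SVP in the gas phase. The blind forecast of 23.0 kcal/mol for the barrier in electronic energy above the separated molecules at ωB97M-V/def2-TZVP//B3LYP-D3(BJ)/def2-SVP in the gas phase lies 1.5 kcal/mol over the calculated value and counts as a hit.

Zero-point energy is the next kind, and the saddle point stands at a barrier of 22.7 kcal/mol in electronic energy with zero-point energy above the separated molecules at ωB97M-V/def2-TZVP//B3LYP-D3(BJ)/def2-SVP in the gas phase. Going from electronic energy to electronic energy with zero-point energy at B3LYP-D3(BJ)/def2-SVP in the gas phase raises the barrier, counted from the separated molecules, by 1.2 kcal/mol.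

The enthalpy of activation is the enthalpy difference between the saddle point and the reactants, with zero-point energy and thermal energy on top of the electronic energy. For this step it comes to a barrier of 22.2 kcal/mol in enthalpy above the separated molecules at ωB97M-V/def2-TZVP//B3LYP-D3(BJ)/def2-SVP in the gas phase. Going from electronic energy to enthalpy at B3LYP-D3(BJ)/def2-SVP in the gas phase moves the barrier, counted from the separated molecules, by 0.6 kcal/mol, which counts as about the same.

Free energy comes next, and the step shows a barrier of 35.8 kcal/mol in free energy (harmonic, 1 atm) above the separated molecules at ωB97M-V/def2-TZVP//B3LYP-D3(BJ)/def2-SVP in the gas phase. Going from electronic energy to free energy (harmonic, 1 atm) at B3LYP-D3(BJ)/def2-SVP in the gas phase raises the barrier, counted from the separated molecules, by 14.2 kcal/mol. Treating the low modes separately gives a barrier of 36.5 kcal/mol in free energy (low modes after Grimme, 1 atm) above the separated molecules at ωB97M-V/def2-TZVP//B3LYP-D3(BJ)/def2-SVP in the gas phase. Going from electronic energy to free energy (low modes after Grimme, 1 atm) at B3LYP-D3(BJ)/def2-SVP in the gas phase raises the barrier, counted from the separated molecules, by 14.9 kcal/mol.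

The last switch is the standard state, and the harmonic treatment shows a barrier of 33.9 kcal/mol in free energy (harmonic, 1 M) above the separated molecules at ωB97M-V/def2-TZVP//B3LYP-D3(BJ)/def2-SVP in the gas phase. The Grimme treatment shows a barrier of 34.6 kcal/mol in free energy (low modes after Grimme, 1 M) above the separated molecules at ωB97M-V/def2-TZVP//B3LYP-D3(BJ)/def2-SVP in the gas phase.

Now where the step leads. The path ends with a reaction energy of -46.4 kcal/mol in electronic energy between the minima at the two ends of the path at ωB97M-V/def2-TZVP//B3LYP-D3(BJ)/def2-SVP in the gas phase. The geometry level shows a reaction energy of -55.5 kcal/mol in electronic energy between the minima at the two ends of the path at B3LYP-D3(BJ)/def2-SVP in the gas phase. The step also has a reaction energy of -53.3 kcal/mol in electronic energy between the separate, relaxed molecules of the two sides at ωB97M-V/def2-TZVP//B3LYP-D3(BJ)/def2-SVP in the gas phase. The blind forecast of -38.0 kcal/mol for the reaction energy in electronic energy between the separate, relaxed molecules of the two sides at ωB97M-V/def2-TZVP//B3LYP-D3(BJ)/def2-SVP in the gas phase lies 15.3 kcal/mol over the calculated value.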